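What happens to the four-membered ring in this molecule when it opens, and how high is the climb?

Let us begin with the drawing, since it tells us a great deal: `C=C(C)[C:7]1=[CH:3][C:5](C)(C)[C:4]1=O>>C=C(C)[C:7](=[C:4]=O)[CH:3]=[C:5](C)C`. On the left, C7, C3, C5 and C4 make up a four-membered ring. C4 carries the carbonyl oxygen. Its neighbour C5 carries two methyl groups, and C3 carries one hydrogen. C7 carries the isopropenyl group and is joined to C3 by a double bond.

Now compare the right side, where the ring is gone. C7 carries three groups: the isopropenyl group, C3 and C4. C4 and its oxygen have become a ketene unit, and C3 is joined to C5, which still has both methyl groups.

So which bonds change? C5-C4 breaks. C5-C3 rises to a double bond, C7-C3 drops to a single bond, and C4-C7 rises to a double bond. That is one bond broken and three bonds changing their order, with no atom gained or lost. At the transition state the reacting atoms form a ring of four atoms.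

From these structures one would expect a single pericyclic event. The forecaster reasoned that the path should pass through one transition state with no intermediate. It thought that the stretching of C5-C4 and the turning of the groups on C5 should be coupled in one motion. The forecaster argued that the two methyl groups on C5 should help the opening. It expected the isopropenyl group on C7 to help too, by extending the conjugation. The forecaster judged that the linear ketene would not be especially stable, so the step should be close to balanced in energy. The forecaster concluded that a balanced step should have a central transition state. The forecaster guessed a figure for the barrier from these same arguments.

Now we can turn to the calculation. For everything that comes next, energies are given in electronic energy at B3LYP-D3(BJ)/def2-SVP in the gas phase, unless something else is named, and a barrier is counted from the minimum at the reactant end of the path. For the bonds, bond orders are Wiberg bond orders in the IAO basis.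

The bond to watch is C5-C4, the one that breaks. Look at its length and bond order low on the climb. 3% into the stretch of the path in which the bonds change, the electronic energy at B3LYP-D3(BJ)/def2-SVP in the gas phase stands at 10.2 kcal/mol above the minimum at the reactant end of the path; C5-C4 is 1.66 Å long (bond order 0.84).

The next thing to locate is the top of the climb. Where does the transition state lie? The transition state comes at 49% of the stretch of the path in which the bonds change. On its position along the path, the blind forecast that the transition state would be central holds: judged by how far the bond changes have come, the transition state is central.

And how high is that top? The climb comes out as a barrier of 26.3 kcal/mol in electronic energy above the minimum at the reactant end of the path at B3LYP-D3(BJ)/def2-SVP in the gas phase. Beside it stands a barrier of 29.8 kcal/mol in electronic energy above the minimum at the reactant end of the path at ωB97M-V/def2-TZVP//B3LYP-D3(BJ)/def2-SVP in the gas phase. For the height, the blind forecast of 27.0 kcal/mol for the barrier in electronic energy above the minimum at the reactant end of the path at B3LYP-D3(BJ)/def2-SVP in the gas phase came out 0.7 kcal/mol too high, which counts as a hit. The blind forecast that the path would run in one stage holds: along the path the bonds change in one stage.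

Now cross the top and look at the same bond on the far side. 74% into the stretch of the path in which the bonds change, the electronic energy at B3LYP-D3(BJ)/def2-SVP in the gas phase stands at 19.8 kcal/mol above the minimum at the reactant end of the path; C5-C4 is 2.32 Å long (bond order 0.17). The point at 74% of that stretch is not the path's end: its energy stands 23.0 kcal/mol above the minimum at the product end of the path. The calculation gives the whole step a reaction energy of -3.2 kcal/mol in electronic energy between the minima at the two ends of the path at B3LYP-D3(BJ)/def2-SVP in the gas phase.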